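Take `C=C[C:3]#[N+:4][O-:8].C/[CH:5]=[N:2]/C>>C=C[C:3]1=[N:4][O:8][C@H:5](C)[N:2]1C` and read the groups at its reacting atoms.

As drawn, from left to right, this step is a 1,3-dipolar cycloaddition of a nitrile oxide to an imine.

What do you have on the left? The nitrile oxide `C=C[C:3]#[N+:4][O-:8]` carries a vinyl group on C3. C3 is triply bonded to N4, which bears a formal positive charge and is bonded to O8, which bears a formal negative charge. The imine `C/[CH:5]=[N:2]/C` has a double bond between N2 and C5, with a methyl group on N2 and a methyl group and a hydrogen on C5.

And on the right? You have one molecule, `C=C[C:3]1=[N:4][O:8][C@H:5](C)[N:2]1C`, a ring of five atoms with no formal charges. Which bonds are new? C3-N2 forms, and O8-C5 forms. Is any bond gone? None as drawn: C3-N4 drops to a double bond, and N2-C5 drops to a single bond. C5 is now a stereocentre, drawn with one configuration.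

By reaction energy is meant the difference between the separate, relaxed molecules of the two sides; the energies are electronic, in the gas phase; both levels are run on one set of geometries, from B3LYP-D3(BJ)/def2-SVP. The reaction energy of this step is -38.7 kcal/mol at B3LYP-D3(BJ)/def2-SVP, -33.8 kcal/mol at B3LYP-D3(BJ)/def2-TZVP, a shift of +4.9 kcal/mol. Among the 74 steps counted for this class, shifts run from +4.2 kcal/mol to +6.8 kcal/mol in eight cases of ten, with a median of +5.4 kcal/mol; among those counted, this step lies inside that span. As to a further step of the class, the class's rule gives its reaction energy at B3LYP-D3(BJ)/def2-TZVP as the one at B3LYP-D3(BJ)/def2-SVP plus 5.4 kcal/mol, usually to within 1.4 kcal/mol (how far the span above reaches from its median); the margin is on the shift between the two levels alone, not on how accurate either level is. Worked on this step, -38.7 kcal/mol plus 5.4 kcal/mol makes -33.3 kcal/mol, where B3LYP-D3(BJ)/def2-TZVP gives -33.8 kcal/mol; the difference, 0.5 kcal/mol, is inside the margin.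

How often such an estimate holds was counted on some computed cases of the class; for further cases it may hold less often.

This step's reaction energy is better taken from ωB97M-V/def2-TZVP, which on the same geometries gives -44.3 kcal/mol.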